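At the reactant end of the path stand the azomethine imine `C=[N+]1CCC(=O)[N-]1` and the alkene `C=CC=O`. With labels on the reacting atoms, the step is drawn as `O=C1CC[N+:3](=[CH2:6])[N-:9]1.O=C[CH:5]=[CH2:2]>>O=C[C@@H:5]1[N:9]2C(=O)CC[N:3]2[CH2:6][CH2:2]1`. The step drawn here, read from left to right, is a 1,3-dipolar cycloaddition of an azomethine imine to an alkene. The azomethine imine holds a five-membered ring of two adjacent nitrogens, a carbonyl group and two methylene groups. N3 carries the formal positive charge and a double bond to the methylene carbon C6, which lies outside the ring. N9 carries the formal negative charge and is bonded to N3 and to the carbonyl carbon. In the alkene, C2 is the terminal methylene carbon and C5 bears the formyl group. The drawn product joins C6 to C2 and N9 to C5, so a new ring closes. Two bonds form, C6-C2 and N9-C5. C6-N3 drops to a single bond, and C2-C5 drops to a single bond. The product has two five-membered rings that share the nitrogen-nitrogen bond, and the formyl group stands on one of the ring carbons. The transition state on this path is endo, with the formyl group as reference, and s-cis.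

Bond orders are Wiberg bond orders in the IAO basis. The level is B3LYP-D3(BJ)/def2-SVP in the gas phase, the energies are given in electronic energy and a barrier is counted from the complex of the two partners, unless something else is named. The atom pairs to look at are C6 with C2 and N9 with C5. In the calculation, once 3% of the stretch of the path in which the bonds change lies behind, the electronic energy at B3LYP-D3(BJ)/def2-SVP in the gas phase has come to 2.1 kcal/mol above the complex of the two partners; C6-C2 measures 2.57 Å (bond order 0.11), N9-C5 measures 2.75 Å (0.05). Where on the path does the transition state that joins C6 to C2 and N9 to C5 lie? The transition state comes at 29% of the stretch of the path in which the bonds change. How high is the transition state for C6-C2 and N9-C5? The calculation gives a 6.6 kcal/mol barrier at B3LYP-D3(BJ)/def2-SVP in the gas phase, in electronic energy, above the complex of the two partners. Beside it stands an 11.3 kcal/mol barrier at ωB97M-V/def2-TZVP//B3LYP-D3(BJ)/def2-SVP in the gas phase, in electronic energy, above the complex of the two partners. How far have C6-C2 and N9-C5 come at the transition state? At the transition state the two forming bonds stand, on average, at 31% of their change in bond order; under 40% counts as early and over 60% as late, so it is early; the per cent of the stretch measures something else, the place on the way. Which of C6-C2 and N9-C5 has come further there? At the transition state, N9-C5 is less advanced than C6-C2. Do C6-C2 and N9-C5 change together or one after the other? Along the path N9-C5 lags behind C6-C2. At what place on the path is each of C6-C2 and N9-C5 half changed? C6-C2 is half changed at 31% of the stretch of the path in which the bonds change, and N9-C5 is half changed at 71% of that stretch. The path runs in two stages through a single transition state, with no minimum between them. C6-C2 and N9-C5 are again the bonds to look at. In the computed path, once 100% of the stretch of the path in which the bonds change lies behind, the electronic energy at B3LYP-D3(BJ)/def2-SVP in the gas phase has come to 14.9 kcal/mol below the complex of the two partners; C6-C2 measures 1.55 Å (bond order 0.98), N9-C5 measures 1.54 Å (0.89). At 100% of that stretch the path is not yet at its end: the energy there lies 11.8 kcal/mol above the minimum at the product end of the path. The step has a reaction energy of -26.7 kcal/mol at B3LYP-D3(BJ)/def2-SVP in the gas phase, in electronic energy, between the minima at the two ends of the path.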